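Two bonds are at stake in `O=c1[nH]c2ncc[n:9]c2c(=O)n1OS(=O)(C)=O.c1([CH2:8][Br:7])ccc(F)cc1>>c1c(F)ccc(c1)[CH2:8][n+:9]1c2c(ncc1)[nH]c(n(OS(C)(=O)=O)c2=O)=O.[Br-:7]`: N9-C8 forms and C8-Br7 breaks.

In kind, the step is an SN2 attack on an alkyl halide by the ring nitrogen of a pyridine-type heteroarene.

N9 is a ring nitrogen of the substrate, and it bears no hydrogen. C8 is the methylene carbon of the fluorobenzyl bromide, bonded to Br7 on the left of the arrow and to N9 on the right. In the product N9 carries a formal positive charge, and Br7 stands alone as bromide.

How high is the saddle point between these two sides, and can one number say it? The answer depends on what is being quoted, so the terms come before the figures. For all that comes now, barriers count from the isolated molecules, as gas-phase electronic energy, unless said otherwise. The neural network potential OrbMol v2 provided both energies and geometries. This step has a barrier of 33.6 kcal/mol above the isolated molecules, in electronic energy. The barrier comes from a single initial conformer.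

Does that figure move when the bare electronic energy gives way to a free energy? The vibrations of the molecules enter here, and the soft ones need a word of their own. In the treatment of low modes after Grimme, the entropy of each vibration lies between that of a harmonic oscillator and that of a free rotor, the softer the vibration the closer to the rotor, while zero-point energy and enthalpy stay harmonic. On this footing the step has a barrier of 48.3 kcal/mol above the separate molecules, in free energy (1 atm, 298 K, Grimme's treatment of low modes). In free energy, the barrier from the isolated molecules lies 14.7 kcal/mol above its value in electronic energy.

Where does the count begin? The two molecules apart are one zero, and the two partners in contact are another. The other zero gives a barrier of 44.1 kcal/mol above the two partners' complex, in electronic energy. The electronic barrier is 10.5 kcal/mol higher from the partners' complex than from the separated molecules. Beside these stands a barrier of 44.5 kcal/mol above the two partners' complex, in free energy. The potential was fitted to ωB97M-V in def2-TZVPD.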